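`[CH2:6]=[N+:2]=[N-:4].Fc1c(F)c(F)c([C:3]#[CH:7])c(F)c1F>>Fc1c(F)c(F)c([C:3]2=[CH:7][CH2:6][N:2]=[N:4]2)c(F)c1F`

`[CH2:6]=[N+:2]=[N-:4].CC(=O)c1ccc([C:3]#[CH:7])cc1>>CC(=O)c1ccc([C:3]2=[CH:7][CH2:6][N:2]=[N:4]2)cc1`

One class holds both reactions shown: taken from left to right as drawn, either one is a 1,3-dipolar cycloaddition of a diazo compound to an alkyne.

Both reactions take the same diazomethane on the left-hand side: C6 is double-bonded to N2 and N2 is double-bonded to N4, with a formal plus charge on N2 and a formal minus charge on N4. Beside it stands a terminal alkyne, whose triple bond joins C7, which holds a hydrogen, to C3, which holds an aryl ring. On the right-hand side of each reaction stands one molecule, built around a new ring of five atoms that runs C3, C7, C6, N2, N4 and back to C3. Two new bonds close that ring: C6-C7 forms and N4-C3 forms. C6-N2 drops to a single bond, and C7-C3, triple on the left, is a double bond on the right. The formal charges are gone.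

The one group that changes is the aryl ring, and on both sides it stands directly on C3, an atom whose bonds change. In the pentafluorophenyl member that ring bears five fluorines, two of them on the ring carbons next to the one bonded to C3. In the 4-acetylphenyl member the ring bears four hydrogens, and the acetyl group sits further off from C3, on the ring carbon opposite the one bonded to C3.

What is compared throughout is the electronic reaction energy in the gas phase; reaction energies are ranked with their signs, the more negative being the lower, and not ranked at 1.0 kcal/mol or less apart; a reaction energy is, for both members, the difference between the separate, relaxed molecules of the two sides, left-hand side subtracted from right-hand side; at neither level is a structure relaxed again: reactants and products stand as optimised at B3LYP-D3(BJ)/def2-SVP.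

Taken at B3LYP/def2-SVP, the reaction energy is -49.1 kcal/mol in the pentafluorophenyl member's case and -51.2 kcal/mol in the 4-acetylphenyl member's; the 4-acetylphenyl member's reaction energy is the lower of the two, by 2.1 kcal/mol.

At B3LYP-D3(BJ)/def2-SVP the pentafluorophenyl member shows a reaction energy of -54.3 kcal/mol, the 4-acetylphenyl member one of -56.3 kcal/mol: a difference of 2.0 kcal/mol, and the 4-acetylphenyl member lies lower.

Run the 4-acetylphenyl member's reaction forwards and the pentafluorophenyl member's backwards, on paper: the energy of that exchange is the 4-acetylphenyl member's reaction energy less the pentafluorophenyl member's.

The shifts from B3LYP/def2-SVP to B3LYP-D3(BJ)/def2-SVP are -5.2 kcal/mol (the pentafluorophenyl member) and -5.1 kcal/mol (the 4-acetylphenyl member): the difference goes from -2.1 kcal/mol to -2.0 kcal/mol, a change of 0.1 kcal/mol.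

For this class the count runs over 329 pairs, which draw on 315 reactions: 0.7 kcal/mol is the median size of a difference's change, 6.8 kcal/mol that of a reaction energy's shift; in eight pairs out of ten the change is 1.7 kcal/mol or less; for the 241 pairs that can be ranked at B3LYP/def2-SVP, the ranking at B3LYP-D3(BJ)/def2-SVP is the same in 218, reversed in 5 and too close to call in 18; this pair is part of that count.

Looking ahead to the next pair of this class, take the difference at B3LYP-D3(BJ)/def2-SVP to be its value at B3LYP/def2-SVP: within 1.7 kcal/mol of that value eight times out of ten; in 218 of the 241 ranked pairs the lower member stays the same; the 0.7 kcal/mol of a difference compares with 6.8 kcal/mol for a reaction energy on its own: at least double; the counts compare one setting with the other and give no verdict on either level.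

The rule, applied to this pair, misses by 0.1 kcal/mol, within the 1.7 kcal/mol allowed; at B3LYP/def2-SVP as at B3LYP-D3(BJ)/def2-SVP, the lower reaction energy belongs to the 4-acetylphenyl member.

How often such an estimate holds was counted on some computed cases of the class; for further cases it may hold less often.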